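`Fc1ccc([C:4]#[N+:2][CH2-:5])cc1.C[N:7]=[CH2:9]`

Let us start at the board with what sits on each reacting atom. On one side we have a chain of three atoms, C4, N2 and C5. C4 carries the fluorophenyl ring and is joined by a triple bond to N2, and N2 bears the formal positive charge. C5 hangs on N2 as a methylene end, with two hydrogens on it, and bears the formal negative charge. On the other side stands a small molecule in which N7 carries a methyl group and is joined by a double bond to C9, a second methylene end. Let us write the whole thing down: `Fc1ccc([C:4]#[N+:2][CH2-:5])cc1.C[N:7]=[CH2:9]>>C[N:7]1[CH2:5][N:2]=[C:4](c2ccc(F)cc2)[CH2:9]1`.

The step drawn here, read from left to right, is a 1,3-dipolar cycloaddition of a nitrile ylide to an imine.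

Reading the drawing, we see two new bonds to make. C4-C9 forms between the carbon bearing the fluorophenyl ring and the methylene end of the imine. C5-N7 forms between the other methylene carbon and the imine nitrogen. C9-N7 drops to a single bond, and C4-N2 drops from a triple to a double bond. The ring of the product has five atoms, two of them nitrogen.

So much for the drawing. What it leaves open is how the path runs, and we walk along it from the reactant end. A word on the numbers comes ahead of the walk. Unless something else is named, an energy here is an electronic energy at B3LYP-D3(BJ)/def2-SVP in the gas phase, and a barrier is counted from the complex of the two partners. The bond orders are of Wiberg's kind, in the IAO basis.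

Our eyes go to the two gaps, C4-C9 and C5-N7. 25% into the stretch of the path in which the bonds change, the electronic energy at B3LYP-D3(BJ)/def2-SVP in the gas phase stands at 7.2 kcal/mol above the complex of the two partners; C4-C9 is 2.52 Å long (bond order 0.14), C5-N7 is 2.66 Å long (0.09).

Where on this stretch does the transition state lie? The transition state lies at 44% of the stretch of the path in which the bonds change.

How high is that point? The calculation gives a barrier of 9.1 kcal/mol in electronic energy above the complex of the two partners at B3LYP-D3(BJ)/def2-SVP in the gas phase. Beside it stands a barrier of 10.2 kcal/mol in electronic energy above the complex of the two partners at ωB97M-V/def2-TZVP//B3LYP-D3(BJ)/def2-SVP in the gas phase.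

How far have the bond changes come at this point? Judged by how far the bond changes have come at the transition state, 26% on average (under 40% early, over 60% late), the transition state is early; the per cent of the stretch says where it lies on the way, which is another measure.

Back to C4-C9 and C5-N7, now beyond the transition state. 51% into the stretch of the path in which the bonds change, the electronic energy at B3LYP-D3(BJ)/def2-SVP in the gas phase stands at 8.6 kcal/mol above the complex of the two partners; C4-C9 is 2.26 Å long (bond order 0.36), C5-N7 is 2.27 Å long (0.31).

At 51% of that stretch the path is not yet at its end: the energy there lies 66.7 kcal/mol above the minimum at the product end of the path. The calculation finds a -58.1 kcal/mol reaction energy in electronic energy between the minima at the two ends of the path at B3LYP-D3(BJ)/def2-SVP in the gas phase.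

Do C4-C9 and C5-N7 change together or one after the other? Along the path C4-C9 and C5-N7 change together. The path has a single stage.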